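`Fc1cc[n:5][c:2]([N:1]=[N+:9]=[N-:4])c1`

On C2 of a pyridine ring sits an azido group, bound through N1, and the ring nitrogen N5 stands directly beside C2. The other ring neighbour of C2 is a carbon bearing a hydrogen, and the next carbon along carries the fluorine, three ring bonds from N5 in either direction. The azido chain runs N1, N9, N4: N9 is the central atom with a formal positive charge, and N4 is the terminal atom with a formal negative charge. The whole change is drawn as `Fc1cc[n:5][c:2]([N:1]=[N+:9]=[N-:4])c1>>Fc1cc[n:5]2[n:4][n:9][n:1][c:2]2c1`.

What kind of change is this? Both sides hold the same atoms, so nothing leaves and nothing joins: one molecule turns into an isomer. In the azide, N4 has a single neighbour, N9, and N5 has two, both in the pyridine ring. In the product, N4 and N5 are bonded to each other.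

Which bonds form and break? The new bond N5-N4 is the one bond that forms, and no bond breaks. The chain bends back onto the ring nitrogen next to the carbon that carries it, and the atoms that were an open chain become part of a cycle.

What ring results? The product carries a five-membered ring of four nitrogens and one carbon, fused to the six-membered ring. Going round the new ring from N5, the atoms are N4, N9, N1 and C2, and then N5 again. C2 and N5 belong to both rings.

What else changes in the drawing? C2-N1 starts as a single bond in the azide and gains double-bond character in the fused product. The formal charges of the chain are gone in the product as drawn. The fluorine stays on its carbon on both sides.

How high is the pass between these two structures?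

Each number in a solvent rests on single points at the gas-phase geometries, in electronic energy at B3LYP-D3(BJ)/def2-SVP, and is set against the gas phase; the barrier is counted from the minimum at the reactant end of the path; up to 0.5 kcal/mol counts as about the same. In the calculation, the closure has a barrier of 21.1 kcal/mol in the gas phase.

For acetonitrile, the conductor-like model lowers the barrier by 1.5 kcal/mol; SMD lowers it by 2.3 kcal/mol. For toluene, the conductor-like model lowers the barrier by 0.8 kcal/mol; SMD lowers it by 1.4 kcal/mol. Acetonitrile leaves the barrier 0.7 kcal/mol below where toluene leaves it, both in the conductor-like model.

Charges are IAO charges. As drawn, the labelled atoms are the ring nitrogen N5, the ring carbon C2 and the three azide nitrogens N1, N9 and N4; at them N5-N4 forms, C2-N1 gains double-bond character, and N1-N9 and N9-N4 change from double to aromatic bonds. The labelled atoms bear 0.37 e less charge, whatever its sign, at the transition state than at the reactant end of the path. In every 100 steps computed alike whose labelled atoms bear over 0.10 e less charge, signs aside, at the transition state, acetonitrile in the conductor-like model lowers the barrier in 31, raises it in 33 and leaves it about the same in 36: this step belongs to the 31 with the lower barrier; in SMD acetonitrile lowers this step's barrier.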